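Look at what all four paths share. You start from the same two molecules, the diene `CO/[CH:6]=[CH:2]\[CH:7]=[CH2:9]` and the aldehyde `FC[CH:1]=[O:5]`. The diene carries a methoxy group on C6, and its chain of four carbons runs C6, C2, C7, C9. The aldehyde has its carbon-oxygen double bond between C1 and O5, with a fluoromethyl group on C1. The two ends of the diene, C6 and C9, each bond to one end of that double bond, and a six-membered ring closes. In every product, C2-C7 rises to a double bond. C6-C2, C7-C9 and C1-O5 each drop to a single bond.

So where is the fork? It lies in which end meets which. Here is the ortho pairing, in its endo form: `CO/[CH:6]=[CH:2]\[CH:7]=[CH2:9].FC[CH:1]=[O:5]>>CO[C@@H:6]1[CH:2]=[CH:7][CH2:9][O:5][C@H:1]1CF`. In it, C6-C1 and C9-O5 form. Here is the meta pairing, again in its endo form: `CO/[CH:6]=[CH:2]\[CH:7]=[CH2:9].FC[CH:1]=[O:5]>>CO[C@@H:6]1[CH:2]=[CH:7][CH2:9][C@@H:1](CF)[O:5]1`. In it, C9-C1 and C6-O5 form. Each pairing also has an exo path, with the same bonds made: exo ortho ends in `CO[C@@H]1C=CCO[C@@H]1CF`, and exo meta ends in `CO[C@H]1C=CC[C@@H](CF)O1`. That gives you four paths and three open questions. How long are the new bonds at each transition state? How high is each barrier? And what sets the transition states apart?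

All four transition states have a ring of six reacting atoms. Take endo ortho. Its optimised structure has 2.02 Å for C6-C1 and 2.01 Å for C9-O5 at the transition state of the endo ortho path. How far have these bonds come? Keep in mind that the bond orders are of Wiberg's kind, in the IAO basis, at B3LYP-D3(BJ)/def2-SVP. The two forming bonds have made 44% of their change in bond order on average at the transition state of the endo ortho path. Now turn to endo meta, where the calculation has 2.01 Å for C9-C1 and 2.13 Å for C6-O5 at the transition state of the endo meta path. The two forming bonds have made 39% of their change in bond order on average. Go on to exo ortho, and you find 2.09 Å for C6-C1 and 1.97 Å for C9-O5 at the transition state of the exo ortho path. The two forming bonds have made 44% of their change in bond order on average. And exo meta? There you read 2.02 Å for C9-C1 and 2.14 Å for C6-O5 at the transition state of the exo meta path. The two forming bonds have made 39% of their change in bond order on average.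

Energies come next, and unless something else is named, an energy here is an electronic energy at ωB97M-V/def2-TZVP on geometries from B3LYP-D3(BJ)/def2-SVP in the gas phase and a barrier is counted from the separated molecules. How high is each barrier? In the calculation, in rising order of the barrier in electronic energy above the separated molecules at ωB97M-V/def2-TZVP//B3LYP-D3(BJ)/def2-SVP in the gas phase: the endo meta path, 17.8 kcal/mol; the exo meta path, 19.1 kcal/mol; the endo ortho path, 26.5 kcal/mol; the exo ortho path, 29.1 kcal/mol. Now set the two meta paths side by side: the endo meta path is favoured over the exo meta path, of the paths computed, and the barrier in electronic energy above the separated molecules at ωB97M-V/def2-TZVP//B3LYP-D3(BJ)/def2-SVP in the gas phase of the exo meta path lies 1.3 kcal/mol above that of the endo meta path.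

What sets the transition states apart? Begin with how evenly the two new bonds form. Computed across the four paths, in rising order of the synchronicity at the transition state: the endo meta path, 0.72, and the exo meta path, 0.72, about the same; the endo ortho path, 0.91, and the exo ortho path, 0.95, about the same. Now look inside the meta pairing. On endo meta, which of the two new bonds has come further? At the transition state of the endo meta path, C6-O5 is less advanced than C9-C1. And on exo meta? C9-C1 is further along than C6-O5 at the transition state of the exo meta path. How far along the path does each saddle point stand? For the meta pairing, the transition state of the endo meta path is early, and the transition state of the exo meta path is early. For the ortho pairing, the transition state of the endo ortho path is central, and the transition state of the exo ortho path is central.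

Now the reaction energies, as computed: in rising order of the reaction energy in electronic energy between the separate, relaxed molecules of the two sides at ωB97M-V/def2-TZVP//B3LYP-D3(BJ)/def2-SVP in the gas phase: the endo meta path, -35.7 kcal/mol, and the exo meta path, -34.7 kcal/mol, about the same; the endo ortho path, -26.7 kcal/mol; the exo ortho path, -25.2 kcal/mol. Does the reaction energy go along with the barrier across these paths? Among the four paths, in every pair that differs in both, the lower barrier in electronic energy above the separated molecules at ωB97M-V/def2-TZVP//B3LYP-D3(BJ)/def2-SVP in the gas phase goes with the lower reaction energy between the separate, relaxed molecules of the two sides; in one further pair the barrier differs though the reaction energy does not.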